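`C=C[C:4]#[N+:2][O-:6].C1CC1[C:7]#[CH:1]`

Question: what does replacing the vinyl group on C4 of a nitrile oxide by a 4-fluorophenyl group do to the barrier and the transition state of its cycloaddition to the alkyne `C#CC1CC1`?

The vinyl member is drawn as `C=C[C:4]#[N+:2][O-:6].C1CC1[C:7]#[CH:1]>>C=C[c:4]1[n:2][o:6][cH:1][c:7]1C1CC1`, and the 4-fluorophenyl member as `Fc1ccc([C:4]#[N+:2][O-:6])cc1.C1CC1[C:7]#[CH:1]>>Fc1ccc(-[c:4]2[n:2][o:6][cH:1][c:7]2C2CC2)cc1`. In both, C4 is bonded to N2, which carries O6, and the alkyne has its cyclopropyl group on C7 and a hydrogen on C1. Two bonds form, C4-C7 and O6-C1. The drawn product carries a new ring of five atoms. The varied group stands on C4, an atom that gains a bond, and the cyclopropyl group stands on the atom at the other end of that new bond.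

The forecaster reasoned that the short vinyl group would lower the accepting orbital of the dipole at least as much as the aromatic ring would. It reasoned that the fluorine would add only a weak remote effect. The forecaster thought that the new bond to C7 would press the group on C4 against the cyclopropyl group. It argued that a phenyl ring would have to twist and give up conjugation, while a slim vinyl group would tolerate the contact with less penalty. The forecaster expected the vinyl member to have the lower barrier, by a gap clearly above the noise.

Unless something else is named, an energy here is an electronic energy at ωB97M-V/def2-TZVP on geometries from B3LYP-D3(BJ)/def2-SVP in the gas phase and a barrier is counted from the separated molecules. The blind forecast that the vinyl member would have the lower barrier does not hold: the barrier in electronic energy above the separated molecules at ωB97M-V/def2-TZVP//B3LYP-D3(BJ)/def2-SVP in the gas phase for the 4-fluorophenyl member, 15.6 kcal/mol, is lower than that for the vinyl member, 17.2 kcal/mol. On the size of the gap, the blind forecast of 1.5 kcal/mol for the gap by which the vinyl member would lie below the other, both barriers taken in electronic energy above the separated molecules at ωB97M-V/def2-TZVP//B3LYP-D3(BJ)/def2-SVP in the gas phase, came out 3.1 kcal/mol too large. Going from 4-fluorophenyl to vinyl on C4, the barrier in electronic energy above the separated molecules at ωB97M-V/def2-TZVP//B3LYP-D3(BJ)/def2-SVP in the gas phase of the vinyl member lies 1.6 kcal/mol above that of the 4-fluorophenyl member.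

Next come the two transition states, where the reacting atoms form a ring of five atoms in each member. Bond orders are Wiberg bond orders in the IAO basis and charges are IAO charges, at B3LYP-D3(BJ)/def2-SVP. The varied group stands on C4. The bonds to ask about are C4-C7 and then O6-C1. C4-C7 and O6-C1 are about equally far along at the transition state of the vinyl member, and C4-C7 and O6-C1 are about equally far along at the transition state of the 4-fluorophenyl member. As for the position on the path, the transition state is early in both members. For the remaining measures of the saddle point, the two members are about the same in the mean share of their change in bond order that the two forming bonds have made, the charge on C4, the charge on O6, the charge on C7, the charge on C1 and the synchronicity, all at the transition state.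

At the end of the step, the reaction energy in electronic energy between the separate, relaxed molecules of the two sides at ωB97M-V/def2-TZVP//B3LYP-D3(BJ)/def2-SVP in the gas phase for the 4-fluorophenyl member, -82.6 kcal/mol, and that for the vinyl member, -82.5 kcal/mol, are about the same. The final comparison uses the method of the geometries, where the barrier in electronic energy above the separated molecules at B3LYP-D3(BJ)/def2-SVP in the gas phase for the vinyl member, 12.9 kcal/mol, is higher than that for the 4-fluorophenyl member, 11.8 kcal/mol.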